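The forecaster's first thought on seeing the two reactants was that a carbon-nitrogen single bond would have to add across a carbon-carbon double bond in one four-centre event. Let us put the structures on the board before we retell the rest. We have `C/[CH:5]=[CH:1]\N` and `C[N:6](O)[CH3:7]`, and the product is `C[CH:5]([C@@H:1](N)[N:6](C)O)[CH3:7]`. Reading the drawings side by side, C7-C5 forms, N6-C1 forms and C7-N6 breaks. C1 carries the amino group, C5 carries a methyl group, and N6 carries a hydroxyl group and a second methyl group. The four reacting atoms C1, C5, C7 and N6 make up a ring of four at the saddle point.

Now the reasoning from the structures alone. The forecaster pictured a methyl group handed from nitrogen to carbon inside a small ring, and it reasoned that the orbital alignment for such a displacement would be poor. It expected the amino group to push electron density toward C5, so that C5 would attack the methyl carbon. It thought that the same group should steady positive character at C1 as N6 comes in. The forecaster judged that the hydroxyl group would help N6 let go of the methyl carbon. The forecaster concluded that this help would count for little against the cost of the four-centre geometry and the loss of the pi bond, so that the barrier should stay very high. For the geometry, it expected the methyl carbon to sit between its two partners, with the new bond to C5 still long and the old bond to N6 stretched. The forecaster reasoned that the symmetric look of the transfer should make the transition state central.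

We turn to the geometry that the calculation gives. The saddle point shows 2.48 Å for C7-C5 and 1.64 Å for N6-C1 and 1.97 Å for C7-N6 at the transition state. For what comes next we need a convention: bond orders are Wiberg bond orders in the IAO basis and charges are IAO charges, at B3LYP-D3(BJ)/def2-SVP on the data set's geometries. On how far each bond has changed: C7-C5 stands at 39% of its change in bond order at the transition state, and C7-N6 stands at 51% of its change in bond order. For the other new bond, N6-C1 stands at 74% of its change in bond order. The former double bond in the enamine shows a C1-C5 bond order of 1.14. On the two new bonds: at the transition state, N6-C1 is further along than C7-C5. Over the set, on average the three forming and breaking bonds stand at 55% of their change in bond order at the transition state. The charges at the methyl carbon and its new partner come out as a charge of -0.35 e on C7 and a charge of -0.31 e on C5.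

Next we ask how high the saddle point stands. A word on conventions: what follows is electronic energy at B3LYP-D3/TZVP in the gas phase wherever nothing else is named, with each barrier counted from the separate reactants, each as the data set optimised it on its own. The energies are the RGD1 data set's own, at B3LYP-D3/TZVP; the set assigned the saddle point to this reaction with a trained classifier and reports no path followed from it at a DFT level; bond orders and charges are ours, at B3LYP-D3(BJ)/def2-SVP on the data set's geometries. The calculation gives a barrier of 77.5 kcal/mol in electronic energy at B3LYP-D3/TZVP in the gas phase (above the separate reactants, each as the data set optimised it on its own). For the balance between the two sides it gives a reaction energy in electronic energy at B3LYP-D3/TZVP in the gas phase (between the molecules of the two sides, each as the data set optimised it on its own) that comes to -17.6 kcal/mol. For the way back it gives a reverse barrier of 95.1 kcal/mol in electronic energy at B3LYP-D3/TZVP in the gas phase (above the product as the data set optimised it on its own).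

Now we go through the items one at a time. On the barrier: the blind forecast of 60.0 kcal/mol for the barrier in electronic energy at B3LYP-D3/TZVP in the gas phase (above the separate reactants, each as the data set optimised it on its own) came out 17.5 kcal/mol too low. On the new bond to the methyl carbon: the blind forecast of 2.20 Å for C7-C5 at the transition state came out 0.28 Å too short. On the bond that the methyl carbon gives up: the forecast of 1.95 Å for C7-N6 came out 0.02 Å too short, which counts as a hit. On the position of the saddle point: the blind forecast that the transition state would be central holds: the transition state is central.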